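`[CH2:1]=[N+:7]=[N-:8].c1coc([C:2]#[CH:4])c1`

Notes to self on this step. Five atoms make up the ring in which the bonds change: C1, N7 and N8 from one partner, C2 and C4 from the other. The reaction as drawn: `[CH2:1]=[N+:7]=[N-:8].c1coc([C:2]#[CH:4])c1>>c1coc([C:2]2=[CH:4][N:8]=[N:7][CH2:1]2)c1`. The step drawn here, read from left to right, is a 1,3-dipolar cycloaddition of a diazo compound to an alkyne.

On the left, `[CH2:1]=[N+:7]=[N-:8]` is a chain of three heavy atoms. C1 is the methylene end, N7 is the central nitrogen with the formal plus charge, and N8 is the terminal nitrogen with the formal minus charge. C1-N7 and N7-N8 are both drawn double there. The other partner, `c1coc([C:2]#[CH:4])c1`, has the triple bond C2-C4; C2 carries the furan ring and C4 carries a hydrogen. On the right, `c1coc([C:2]2=[CH:4][N:8]=[N:7][CH2:1]2)c1` has a new ring of five atoms, running C1, C2, C4, N8, N7 and back to C1.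

Two bonds form: C1-C2 closes one side of the ring and N8-C4 closes the other. Reading the two sides against each other, C1-N7 drops to a single bond. C2-C4 is triple on the left and double on the right. N7-N8 is drawn double on both sides. In the drawn ring, C1 is bonded to C2 and N7, and C4 is bonded to C2 and N8 and keeps its hydrogen. The furan ring stands on C2 on both sides.

Now the path, from the reactant end. The setting, unless another is named: electronic energy, B3LYP-D3(BJ)/def2-SVP, the gas phase, with a barrier measured from the complex of the two partners. The bond orders are of Wiberg's kind, in the IAO basis and the charges are IAO charges. The atoms to watch are the pairs at C1-C2 and N8-C4. 26% into the stretch of the path in which the bonds change, the electronic energy at B3LYP-D3(BJ)/def2-SVP in the gas phase stands at 15.0 kcal/mol above the complex of the two partners; C1-C2 is 2.34 Å long (bond order 0.22), N8-C4 is 2.39 Å long (0.19).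

Where does the transition state lie? The transition state comes at 32% of the stretch of the path in which the bonds change.

How high is that transition state? The calculation gives a barrier that comes to 15.5 kcal/mol in electronic energy above the complex of the two partners at B3LYP-D3(BJ)/def2-SVP in the gas phase. Beside it stands a barrier that comes to 17.0 kcal/mol in electronic energy above the complex of the two partners at ωB97M-V/def2-TZVP//B3LYP-D3(BJ)/def2-SVP in the gas phase.

Is the transition state early or late, going by the forming bonds? At the transition state the two forming bonds stand, on average, at 25% of their change in bond order; under 40% counts as early and over 60% as late, so it is early; the per cent of the stretch measures something else, the place on the way. The path runs in one stage.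

And where do C1-C2 and N8-C4 stand beyond the transition state? 51% into the stretch of the path in which the bonds change, the electronic energy at B3LYP-D3(BJ)/def2-SVP in the gas phase stands at 8.0 kcal/mol above the complex of the two partners; C1-C2 is 2.00 Å long (bond order 0.61), N8-C4 is 2.13 Å long (0.52). The path goes on beyond the point at 51% of that stretch: the energy there is still 61.1 kcal/mol above the minimum at the product end of the path. The step comes with a reaction energy that comes to -53.1 kcal/mol in electronic energy between the minima at the two ends of the path at B3LYP-D3(BJ)/def2-SVP in the gas phase.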